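Take `O=[C:8]=[CH2:6].CS[CH:5]=[C:9]=O>>CS[C@H:5]1[C:8](=O)[CH2:6][C:9]1=O` and ask what has to be made and what has to go: where do C6-C9 and C8-C5 come from, and what becomes of C6-C8 and C5-C9?

As drawn, from left to right, this step is a [2+2] cycloaddition of two ketenes to a cyclobutane-1,3-dione.

What are the two molecules on the left? One is the unsubstituted ketene `[CH2:6]=[C:8]=O`, in which the carbonyl carbon C8 is double-bonded to the methylene carbon C6. The other is `CS[CH:5]=[C:9]=O`, in which the carbonyl carbon C9 is double-bonded to C5. And on the right? You have one molecule, `CS[CH:5]1[C:8](=O)[CH2:6][C:9]1=O`. Which bonds are new? C6-C9 forms between the methylene end of one molecule and the carbonyl carbon of the other. C8-C5 forms between the remaining carbonyl carbon and the substituted end. What is lost? C6-C8 drops to a single bond, and C5-C9 drops to a single bond. What sits on the reacting atoms? C5 bears the methylthio group and one hydrogen, and the product is drawn with a stereo mark there, though C5 is not a stereocentre: only the labels tell its two ring arms apart. C6 bears two hydrogens, and C8 and C9 each bear a carbonyl oxygen.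

In this class two molecules become one; for both reaction energies the reactant side's energy is taken off the product side's: a difference between the separate, relaxed molecules of the two sides; everything here is at B3LYP-D3(BJ)/def2-SVP in the gas phase, the geometries and harmonic frequencies too; 298.15 K, every species an ideal gas at 1 atm. This step's reaction energy: -24.6 kcal/mol in electronic energy, -8.6 kcal/mol in free energy; the correction is +16.0 kcal/mol. The entropy term alone comes to +13.0 kcal/mol: the product is one molecule where two moved and turned freely, and that motion is now vibration; zero-point energy and thermal enthalpy make up the other +3.0 kcal/mol of the correction. Over all 22,021 computed steps in which two molecules become one, whatever their class, none larger than 28 non-hydrogen atoms, the middle one of the corrections is +18.1 kcal/mol; four in five stay between +16.1 kcal/mol and +19.7 kcal/mol; without a class to go by, the estimate is the electronic reaction energy plus 18.1 kcal/mol, give or take 2.0 kcal/mol. That margin comes from the classes counted, most of them cycloadditions, and does not hold for every class: many steps that join two molecules add only about 15 kcal/mol. In this class by itself 52 steps are counted: a median correction of +16.6 kcal/mol, with four in five from +15.8 kcal/mol to +17.3 kcal/mol; this step's own correction lies inside that range. With the class known, add 16.6 kcal/mol to a further step's electronic reaction energy to get the one in free energy, with a margin of 0.8 kcal/mol (how far that range reaches from its median); both margins are on the correction between the two kinds of energy, neither on the level's own error. For this step the count of molecules alone leads to -6.5 kcal/mol, the calculation to -8.6 kcal/mol: a gap of 2.1 kcal/mol, outside the count's margin of 2.0 kcal/mol. Worked with the class's median, -24.6 kcal/mol plus 16.6 kcal/mol comes to -8.0 kcal/mol, 0.6 kcal/mol from the computed -8.6 kcal/mol, inside the class's margin of 0.8 kcal/mol; here the class's rule comes nearer.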